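A: Start from the drawing, `O[CH:8]1C[C:3](=[O:9])C1`. It is a four-membered carbon ring. C8 carries a hydroxyl group and the hydrogen H8. C3 sits across the ring from C8, with a methylene group on either side, and it bears the carbonyl oxygen O9.

B: And the product?

A: `O[C-:8]1C[C+:3]([OH:9])C1`. H8 has left C8 and sits on O9. C8-H8 breaks, O9-H8 forms. As drawn, C8 ends with a negative formal charge and C3 with a positive one, and C3-O9 drops to a single bond. The reacting atoms H8, C8, C3 and O9, with one methylene carbon between, close a ring of five atoms at the transition state.

B: What would one expect from the structures alone?

A: The forecaster reasoned that the hydrogen would move as a proton and leave separated charges with nothing around them to help. It thought that the product should therefore lie high above the reactant. The forecaster argued that O9 would have to be brought over C8 across the ring, and it expected that cost to add to the climb. From such a climb it expected a transition state that looks like the product. The forecaster pictured C8-H8 as the bond that would give way before O9-H8 settles. It also expected a single passage over one saddle, with no resting place on the way.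

B: Then we need conventions before any value.

A: For the energies, what follows is electronic energy at B3LYP-D3(BJ)/def2-SVP in the gas phase wherever nothing else is named, with each barrier counted from the minimum at the reactant end of the path. For the bonds, the bond orders are of Wiberg's kind, in the IAO basis.

B: How high is the saddle?

A: The calculation gives an 87.5 kcal/mol barrier in electronic energy above the minimum at the reactant end of the path at B3LYP-D3(BJ)/def2-SVP in the gas phase. On the same geometry it gives an 88.8 kcal/mol barrier in electronic energy above the minimum at the reactant end of the path at ωB97M-V/def2-TZVP//B3LYP-D3(BJ)/def2-SVP in the gas phase.

B: And the guess for it?

A: On the height, the blind forecast of 60.0 kcal/mol for the barrier in electronic energy above the minimum at the reactant end of the path at B3LYP-D3(BJ)/def2-SVP in the gas phase came out 27.5 kcal/mol too low.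

B: Where on the path does the saddle stand?

A: According to the calculation, the transition state comes at 23% of the stretch of the path in which the bonds change. On its character, the blind forecast that the transition state would be late holds: judged by how far the bond changes have come, the transition state is late.

B: Now the two bonds to H8. What is their sequence?

A: The calculation finds that O9-H8 reaches half of its change at 19% of the stretch of the path in which the bonds change, and that C8-H8 reaches half of its change at 19% of that stretch. On the sequence, the blind forecast that C8-H8 would change before O9-H8 along the path does not hold: along the path C8-H8 and O9-H8 change together.

B: Let us walk beyond the saddle. Where is H8 in the middle of the stretch, and what does the energy do there?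

A: The calculation finds that 50% into the stretch of the path in which the bonds change, the electronic energy at B3LYP-D3(BJ)/def2-SVP in the gas phase stands at 85.4 kcal/mol above the minimum at the reactant end of the path; O9-H8 is 1.01 Å long (bond order 0.74), C8-H8 is 2.08 Å long (0.14).

B: Is there any second event hidden in the remainder?

A: On the course of the path, the blind forecast that the path would run in one stage holds: along the path the bonds change in one stage.

B: Then look at the product end: how far is H8 from C8, how firmly does O9 hold it, and where does the energy stand?

A: By the calculation, 100% into the stretch of the path in which the bonds change, the electronic energy at B3LYP-D3(BJ)/def2-SVP in the gas phase stands at 83.4 kcal/mol above the minimum at the reactant end of the path; O9-H8 is 0.99 Å long (bond order 0.82), C8-H8 is 2.63 Å long (0.06).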